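Notes to self on the rearrangement of `C/[CH:8]=[CH:6]\[CH2:9][O:2]/[CH:4]=[CH:5]/CO` into `C[C@H:8]([CH:6]=[CH2:9])[C@H:5](CO)[CH:4]=[O:2]`. The forecaster's first thought would have been that this should be a single-step shift around a ring of six reacting atoms. As drawn, O2-C9 breaks and C5-C8 forms. C4-O2 rises to a double bond and so does C9-C6. C5-C4 drops to a single bond and C6-C8 does likewise. C8 carries a methyl group and C5 carries a hydroxymethyl group. The shape asked for at the saddle point is the boat.

How the barrier estimate was built. The forecaster reasoned that both substituents should change the electronics only slightly. It thought the methyl group on C8 might give some stabilisation to positive character expected on the allyl part as the carbon-oxygen bond loosens. The forecaster mistakenly judged that the hydroxyl group could favour the reactant through an internal contact with the ether oxygen, which would push the barrier up somewhat; in fact the hydroxymethyl group is trans to that oxygen across the C5-C4 double bond, too far away for such a contact. It reasoned that the boat should cost extra over a chair route, so the estimate was expected to sit above that of an unactivated chair case.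

How the geometry estimate was built. The forecaster pictured a somewhat dissociative saddle point, in which the carbon-oxygen bond would already be stretched while the new carbon-carbon bond would still be long. It thought the boat should open the geometry a little further than a chair would. The forecaster concluded that the bonding changes overall should stand about midway between reactant and product.

Now the calculation, geometry to start with. The ether link begins with O2-C9 at 1.43 Å at the reactant end of the path. The optimised saddle point has O2-C9 at 2.03 Å at the transition state. On this distance, the forecast of 1.95 Å for O2-C9 came out 0.08 Å too short, which counts as a hit. Across the ring, the same structure shows C5-C8 at 2.47 Å, and the finished bond comes out with C5-C8 at 1.54 Å at the product end of the path. The blind forecast of 2.25 Å for C5-C8 at the transition state came out 0.22 Å too short.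

The saddle point carries a single imaginary frequency of 379i cm-1. Within that mode, of the stretching of the two forming and breaking bonds in the imaginary mode, O2-C9 makes up 59%.

Next question: how high is the climb? For bookkeeping, energies are given in electronic energy at ωB97M-V/def2-TZVP//B3LYP-D3(BJ)/def2-SVP in the gas phase, unless something else is named, and a barrier is counted from the minimum at the reactant end of the path. The computed profile has a barrier in electronic energy above the minimum at the reactant end of the path at ωB97M-V/def2-TZVP//B3LYP-D3(BJ)/def2-SVP in the gas phase that comes to 37.9 kcal/mol. For the height, the blind forecast of 34.0 kcal/mol for the barrier in electronic energy above the minimum at the reactant end of the path at ωB97M-V/def2-TZVP//B3LYP-D3(BJ)/def2-SVP in the gas phase came out 3.9 kcal/mol too low. The other side of the profile closes with a reaction energy in electronic energy between the minima at the two ends of the path at ωB97M-V/def2-TZVP//B3LYP-D3(BJ)/def2-SVP in the gas phase that comes to -15.7 kcal/mol.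

Last question: how far have the bonds come at the top? A convention to keep in mind: charges are IAO charges and bond orders are Wiberg bond orders in the IAO basis, at B3LYP-D3(BJ)/def2-SVP. The saddle point shows an O2-C9 bond order of 0.35 at the transition state and a C5-C8 bond order of 0.26. In terms of progress, O2-C9 has made 62% of its change in bond order, while C5-C8 has made 26% of its change in bond order. The rest of the ring comes next: the calculation finds a C4-O2 bond order of 1.44 and a C9-C6 bond order of 1.44. The remaining pair has a C5-C4 bond order of 1.48 and a C6-C8 bond order of 1.50. As a summary figure, the two forming and breaking bonds have made 44% of their change in bond order on average. Regarding where the saddle point lies on the path, the blind forecast that the transition state would be central holds: the transition state is central.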